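Question: how high is the barrier for splitting `O=CNNC(=O)O` into `O=CO` and `O=C1NN1`, and how much does the number move when the level of theory is changed on the same set of optimised structures?

Answer. Start from the labelled structures, `O=[CH:1][NH:7]N[C:3](=O)[OH:6]>>O=[CH:1][OH:6].O=[C:3]1N[NH:7]1`. C1 is the carbon of a formyl group: it carries a double-bonded oxygen and a hydrogen, and it is bonded to N7. N7 carries one hydrogen and is joined to a second nitrogen, which in turn is bonded to C3. C3 is the carbon of a carboxylic acid group, with a double-bonded oxygen and the hydroxyl oxygen O6.

The products show what has to happen. In `O=[CH:1][OH:6]` the hydroxyl oxygen sits on the formyl carbon, so C1-O6 forms and C3-O6 breaks. In `O=[C:3]1N[NH:7]1` C3, N7 and the second nitrogen make a three-membered ring, so N7-C3 forms and N7-C1 breaks. Four bonds change in this one step, and at the saddle point the reacting atoms C1, N7, C3 and O6 form a ring of four atoms.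

What does this exchange cost, and what does each level say about it? The convention comes before any energy: barriers are counted from the minimum at the reactant end of the path; unless something else is named they are given in electronic energy, in the gas phase, at B3LYP-D3(BJ)/def2-SVP.

For the climb to the saddle point the calculation gives a 93.4 kcal/mol barrier in electronic energy above the minimum at the reactant end of the path at B3LYP-D3(BJ)/def2-SVP in the gas phase. The single points on these structures come next, one functional after the other. One calculation gives a 93.0 kcal/mol barrier in electronic energy above the minimum at the reactant end of the path at M06-2X/def2-TZVP//B3LYP-D3(BJ)/def2-SVP in the gas phase. The other gives a 91.6 kcal/mol barrier in electronic energy above the minimum at the reactant end of the path at ωB97M-V/def2-TZVP//B3LYP-D3(BJ)/def2-SVP in the gas phase.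

How does the energy of the products compare with that of the starting molecule? On the optimised structures themselves the calculation gives a reaction energy of 52.8 kcal/mol in electronic energy between the minima at the two ends of the path at B3LYP-D3(BJ)/def2-SVP in the gas phase. The single points give a reaction energy of 48.8 kcal/mol in electronic energy between the minima at the two ends of the path at M06-2X/def2-TZVP//B3LYP-D3(BJ)/def2-SVP in the gas phase and a reaction energy of 48.6 kcal/mol in electronic energy between the minima at the two ends of the path at ωB97M-V/def2-TZVP//B3LYP-D3(BJ)/def2-SVP in the gas phase.

Now the shifts of the barrier, in the same order of levels. According to the calculation, going from B3LYP-D3(BJ)/def2-SVP to M06-2X/def2-TZVP//B3LYP-D3(BJ)/def2-SVP, in electronic energy in the gas phase, moves the barrier, counted from the minimum at the reactant end of the path, by 0.4 kcal/mol, which counts as about the same. Likewise, going from B3LYP-D3(BJ)/def2-SVP to ωB97M-V/def2-TZVP//B3LYP-D3(BJ)/def2-SVP, in electronic energy in the gas phase, lowers the barrier, counted from the minimum at the reactant end of the path, by 1.8 kcal/mol.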